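The groups at the reacting atoms can be read directly from the drawing: `CC(=O)/[CH:4]=[N+:6](/C)[O-:5].C[Se][CH:2]=[CH2:7]>>C[Se][C@H:2]1[O:5][N:6](C)[C@H:4](C(C)=O)[CH2:7]1`. As drawn, from left to right, this step is a 1,3-dipolar cycloaddition of a nitrone to an alkene.

On the nitrone, C4 carries one hydrogen and an acetyl group, so the carbonyl carbon of that group stands right next to a reacting atom. N6 carries a methyl group and a formal positive charge, and O5, bonded to N6 alone, carries the formal negative charge. The three atoms C4, N6 and O5 are the part of this molecule that enters the new ring. The alkene is methyl vinyl selenide. Its inner carbon, C2, bears one hydrogen and a selenium atom, and that selenium in turn bears a methyl group. Its outer carbon, C7, is a bare methylene end, with two hydrogens and no other group.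

Two bonds form in the same step. C4-C7 joins the methylene end of the alkene to the carbon that bears the acetyl group. O5-C2 joins the nitrone oxygen to the carbon that bears selenium. The carbon-nitrogen double bond C4-N6 drops to a single bond, and the carbon-carbon double bond C7-C2 drops to a single bond. N6-O5 is drawn as a single bond on both sides of the arrow, and the two formal charges on it are gone from the product.

The product is a saturated five-membered ring of three carbons, one nitrogen and one oxygen, running C2, O5, N6, C4, C7 and back to C2. Each group stays where it began: the methylseleno group on C2, now a carbon bonded to both selenium and oxygen; the methyl group on N6; the acetyl group on C4. C7 is now a methylene between C2 and C4. Both C2 and C4 are drawn as stereocentres, each with a defined configuration.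

What the drawing fixes is connectivity and configuration; the extent of each bond's change at the saddle point lies outside it. In the calculation the transition state is endo, with the acetyl carbonyl group s-trans to the C4-N6 double bond, and its reacting atoms form a ring of five atoms.

At B3LYP-D3(BJ)/def2-SVP in the gas phase: electronic energies, counted from the complex of the two partners; a bond's progress is the share made of its change in Wiberg bond order between the path's two ends. 16.5 kcal/mol up to the saddle point, -20.2 kcal/mol from end to end of the path. At the saddle point C4-C7 measures 2.11 Å (bond order 0.44) and O5-C2 measures 2.11 Å (bond order 0.36). There the two forming bonds have come 40% of their way on the mean; in its class, 415 steps computed alike, the median is 39% and eight of ten lie between 30% and 42%: this step lies inside that span. These steps split at their median reaction energy, -20.9 kcal/mol: the more downhill half has its saddle points at a median of 37%, the other half at 41%: in this class the bonds have come less far at the saddle points of the more downhill steps; this step is of the less downhill half. The 87 classes computed alike, cut in three by their median reaction energies: in the most downhill third (-107.9 kcal/mol to -31.5 kcal/mol) the classes' saddle points lie at a median of 27%, in the middle third at 39%, in the third at the uphill end (-9.5 kcal/mol to +39.7 kcal/mol) at 51%; this step's class, at -20.9 kcal/mol, is of the middle third; for related steps textbooks know this direction, the more downhill the earlier the saddle point, as the Hammond postulate. A next step of this step's class has 9 points to allow for around the class's median: eight of ten or more of its steps keep within that; less far the more downhill that next step is.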